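Two bonds have to break in `O=[c:1]1[o:5][c:2](-c2ccc(-c3ccccc3Cl)s2)[n:6][s:9]1>>O=[C:1]=[O:5].Clc1ccccc1-c1ccc([C:2]#[N+:6][S-:9])s1`: C2-O5 and S9-C1. As drawn, from left to right, this step is a loss of carbon dioxide from a 1,3,4-oxathiazol-2-one to a nitrile sulfide.

What do the structures say about the atoms involved? On the left, C1, O5, C2, N6 and S9 make up a ring of five atoms, and C1 also carries an oxygen outside the ring. C2 bears the thiophene ring, which in turn carries the chlorophenyl group. Breaking C2-O5 and S9-C1 opens the ring of five atoms in two places, and no new bond is drawn. C1 leaves with O5 and the outer oxygen as a separate molecule, and C1-O5 rises to a double bond. C2, N6 and S9 stay joined as a chain on the thiophene ring, with a triple bond drawn between C2 and N6, a positive formal charge on N6 and a negative one on S9.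

Where was the saddle point found? The saddle point and the minima on both sides were optimised at B3LYP-D3(BJ)/def2-SVP in the gas phase, and each other level named below is a single-point energy on those structures. How high is this barrier, how much does each change of level shift it, and what becomes of the reaction energy?

What does each other level do to the barrier? Energies are given in electronic energy at B3LYP-D3(BJ)/def2-SVP in the gas phase, unless something else is named, and a barrier is counted from the reactant at its lowest located minimum. For this saddle point, going from B3LYP-D3(BJ)/def2-SVP to B3LYP/6-31G(d)//B3LYP-D3(BJ)/def2-SVP, in electronic energy in the gas phase, raises the barrier, counted from the reactant at its lowest located minimum, by 1.3 kcal/mol. Next in line, going from B3LYP-D3(BJ)/def2-SVP to M06-2X/6-311+G(d,p)//B3LYP-D3(BJ)/def2-SVP, in electronic energy in the gas phase, raises the barrier, counted from the reactant at its lowest located minimum, by 5.2 kcal/mol. On to the next level: going from B3LYP-D3(BJ)/def2-SVP to ωB97M-V/def2-TZVP//B3LYP-D3(BJ)/def2-SVP, in electronic energy in the gas phase, raises the barrier, counted from the reactant at its lowest located minimum, by 8.4 kcal/mol. Two levels remain, and they share one functional and differ in basis set. Of these two, going from B3LYP-D3(BJ)/def2-SVP to ωB97X-D/6-311+G(d,p)//B3LYP-D3(BJ)/def2-SVP, in electronic energy in the gas phase, raises the barrier, counted from the reactant at its lowest located minimum, by 5.3 kcal/mol. For the second of them, going from B3LYP-D3(BJ)/def2-SVP to ωB97X-D/def2-SVP//B3LYP-D3(BJ)/def2-SVP, in electronic energy in the gas phase, raises the barrier, counted from the reactant at its lowest located minimum, by 7.4 kcal/mol.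

With the shifts settled, what are the barriers themselves? With the saddle point and the minima on both sides kept as optimised at B3LYP-D3(BJ)/def2-SVP, the barrier in electronic energy above the reactant at its lowest located minimum in the gas phase comes to 34.0 kcal/mol at B3LYP-D3(BJ)/def2-SVP, 35.3 kcal/mol at B3LYP/6-31G(d), 39.2 kcal/mol at M06-2X/6-311+G(d,p), 42.4 kcal/mol at ωB97M-V/def2-TZVP, 39.3 kcal/mol at ωB97X-D/6-311+G(d,p) and 41.4 kcal/mol at ωB97X-D/def2-SVP.

One question remains: how far apart do the two sides lie once carbon dioxide and the other product have separated and relaxed? The step has a reaction energy in electronic energy between the separate, relaxed molecules of the two sides at B3LYP-D3(BJ)/def2-SVP in the gas phase that comes to 13.3 kcal/mol. Next comes a reaction energy in electronic energy between the separate, relaxed molecules of the two sides at B3LYP/6-31G(d)//B3LYP-D3(BJ)/def2-SVP in the gas phase that comes to 9.6 kcal/mol. Then there is a reaction energy in electronic energy between the separate, relaxed molecules of the two sides at M06-2X/6-311+G(d,p)//B3LYP-D3(BJ)/def2-SVP in the gas phase that comes to 15.3 kcal/mol. After that stands a reaction energy in electronic energy between the separate, relaxed molecules of the two sides at ωB97M-V/def2-TZVP//B3LYP-D3(BJ)/def2-SVP in the gas phase that comes to 22.1 kcal/mol. The pair that shares one functional gives a reaction energy in electronic energy between the separate, relaxed molecules of the two sides at ωB97X-D/6-311+G(d,p)//B3LYP-D3(BJ)/def2-SVP in the gas phase that comes to 14.5 kcal/mol. Finally comes a reaction energy in electronic energy between the separate, relaxed molecules of the two sides at ωB97X-D/def2-SVP//B3LYP-D3(BJ)/def2-SVP in the gas phase that comes to 18.1 kcal/mol.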